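`[OH-:6].CC(C)C[S@+:9](C)[CH3:4]`

Sulfur S9 of the cation `CC(C)C[S+:9](C)[CH3:4]` carries a positive formal charge and three carbon groups: the methyl group C4, a second methyl group and an isobutyl group. C4 bears three hydrogens besides its bond to S9. The partner `[OH-:6]` is an anion with its negative charge on oxygen O6. The reaction as drawn is `[OH-:6].CC(C)C[S@+:9](C)[CH3:4]>>[OH:6][CH3:4].CC(C)C[S:9]C`. The bond O6-C4 forms and the bond C4-S9 breaks. The methyl group passes from sulfur to oxygen. Methanol `CO` and the sulfide `CSCC(C)C` stand on the right, and neither carries a formal charge. The step drawn here, read from left to right, is a bimolecular nucleophilic substitution at an onium salt by an anion.

The forecaster reasoned that O6 should reach C4 from the back side of the bond to sulfur. It thought that a carbon carrying only hydrogens should put nothing in the way of that approach. The forecaster argued that the charged sulfur should be an excellent leaving group, since departure would relieve its charge and give a stable neutral sulfide. The forecaster reasoned that the polar continuum should stabilise the separated anion and cation strongly. It judged that desolvating the small hydroxide with its concentrated charge should be the main cost of the barrier. The forecaster assumed that a continuum without explicit contacts should leave hydroxide very reactive, and that a real barrier should remain all the same. The forecaster thought that the new carbon-oxygen bond should be intrinsically stronger than the weak bond between carbon and the charged sulfur. It reasoned that lost ionic solvation should offset part of that gain, and that the reaction energy should stay negative.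

The first question is how high the saddle point lies. Unless something else is named, an energy here is an electronic energy at ωB97M-V/def2-TZVP on geometries from B3LYP-D3(BJ)/ma-def2-SVP (with p functions on hydrogen) in a conductor-like polarizable continuum model of acetonitrile and a barrier is counted from the separated molecules; the geometries were optimised in that medium too. In the calculation the step has an 8.2 kcal/mol barrier above the separated molecules, in electronic energy at ωB97M-V/def2-TZVP//B3LYP-D3(BJ)/ma-def2-SVP (with p functions on hydrogen) in a conductor-like polarizable continuum model of acetonitrile. On that height, the blind forecast of 10.0 kcal/mol for the barrier in electronic energy above the separated molecules at ωB97M-V/def2-TZVP//B3LYP-D3(BJ)/ma-def2-SVP (with p functions on hydrogen) in a conductor-like polarizable continuum model of acetonitrile turned out 1.8 kcal/mol too high, which counts as a hit.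

Where the count starts is a choice. The minimum at the reactant end of the path, the complex that the partners form, is a second starting point. That choice gives the saddle point an 11.7 kcal/mol barrier above the complex of the two partners, in electronic energy at ωB97M-V/def2-TZVP//B3LYP-D3(BJ)/ma-def2-SVP (with p functions on hydrogen) in a conductor-like polarizable continuum model of acetonitrile. The level of the geometries offers the same two counts. Counted from the complex of the two partners the barrier in electronic energy at B3LYP-D3(BJ)/ma-def2-SVP (with p functions on hydrogen) in a conductor-like polarizable continuum model of acetonitrile is 2.3 kcal/mol higher than counted from the separated molecules. One caution: in a basis of this size each partner borrows the other's basis functions once the two are close, which lowers the complex and the transition state by a few kcal/mol against the separated molecules (basis-set superposition).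

The level of theory is the next setting, with the geometries left as they are. With the saddle point and the minima on both sides kept as optimised at B3LYP-D3(BJ)/ma-def2-SVP (with p functions on hydrogen), the barrier in electronic energy above the separated molecules in a conductor-like polarizable continuum model of acetonitrile comes to 9.6 kcal/mol at B3LYP-D3(BJ)/ma-def2-SVP (with p functions on hydrogen), 4.8 kcal/mol at B3LYP-D3(BJ)/def2-TZVP, 9.6 kcal/mol at ωB97X-D/def2-TZVP and 8.2 kcal/mol at ωB97M-V/def2-TZVP.

Where the step leads is the last question. The path ends with a -41.3 kcal/mol reaction energy between the minima at the two ends of the path, in electronic energy at ωB97M-V/def2-TZVP//B3LYP-D3(BJ)/ma-def2-SVP (with p functions on hydrogen) in a conductor-like polarizable continuum model of acetonitrile. The same two minima give a -34.8 kcal/mol reaction energy between the minima at the two ends of the path, in electronic energy at B3LYP-D3(BJ)/ma-def2-SVP (with p functions on hydrogen) in a conductor-like polarizable continuum model of acetonitrile. The step as a whole carries a -43.2 kcal/mol reaction energy between the separate, relaxed molecules of the two sides, in electronic energy at ωB97M-V/def2-TZVP//B3LYP-D3(BJ)/ma-def2-SVP (with p functions on hydrogen) in a conductor-like polarizable continuum model of acetonitrile. The blind forecast of -50.0 kcal/mol for the reaction energy in electronic energy between the separate, relaxed molecules of the two sides at ωB97M-V/def2-TZVP//B3LYP-D3(BJ)/ma-def2-SVP (with p functions on hydrogen) in a conductor-like polarizable continuum model of acetonitrile turned out 6.8 kcal/mol too low.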